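The forecaster saw the structures, the bonds that change, the level and the medium. It saw not one number of the calculation. I start from the same place, with the drawing alone.

I write the step down: `C[N+:6](=[CH2:1])[N-:5]C(=O)C(F)(F)F.CN(C)[CH:7]=[CH2:2]>>CN(C)[C@H:7]1[N:5](C(=O)C(F)(F)F)[N:6](C)[CH2:1][CH2:2]1`.

As drawn, from left to right, this step is a 1,3-dipolar cycloaddition of an azomethine imine to an alkene.

Partner A is `[CH2:1]=[N+:6](C)[N-:5]C(=O)C(F)(F)F`, which bears C1, N5 and N6, and partner B is `[CH2:2]=[CH:7]N(C)C`, which bears C2 and C7.

Now I read the drawing atom by atom. In partner A, C1 is a methylene end, double-bonded to N6. N6 carries a methyl group and the positive formal charge. N5 carries the negative formal charge and the trifluoroacetyl group. In partner B, C2 is the methylene end of the double bond. C7 holds one hydrogen and the dimethylamino group.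

Next, what must change. C1-C2 forms. N5-C7 forms. C1-N6 drops to a single bond. C2-C7 drops to a single bond. The product as drawn holds a five-membered ring. N6 keeps its methyl group and N5 keeps its trifluoroacetyl group. That is all the drawing gives me. It gives no energy and no distance.

So I set down how the forecaster went on from there. The forecaster reasoned that the dimethylamino lone pair should push density onto C2. It judged C1 to be strongly electrophilic as an iminium carbon. It expected the trifluoroacetyl group to pull density away from N5. The forecaster argued that this pull would weaken N5 as a nucleophilic end. The forecaster concluded that C2 should attack C1 and that N5-C7 should trail. It expected C1-C2 to be the shorter contact at the saddle point, with N5-C7 still long. The forecaster thought the two ends well matched. It inferred its barrier from that match and from the polarised dipole. The forecaster concluded that the transition state should be early, with one bond modestly formed and the other barely begun.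

Now I open the calculation. My questions stand in a fixed order: the saddle point, the two contacts, the bond orders, the orbitals, the cost of reshaping, the energy. I answer each one and move on.

Is there a saddle point at all? The optimised structure has a single imaginary frequency of 189i cm-1. Good. I have one mode to follow.

How far apart are C1 and C2 there? The calculation shows a C1-C2 distance of 2.17 Å at the transition state. The forecast of 2.15 Å for C1-C2 is 0.02 Å shorter than the calculated value and counts as a hit.

Now the other contact. How far does N5 stand from C7? The optimised geometry carries an N5-C7 distance of 2.79 Å. The forecast of 2.75 Å for N5-C7 is 0.04 Å shorter than the calculated value and counts as a hit.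

I want a yardstick for both contacts. The product end supplies it, with a C1-C2 distance of 1.53 Å at the product end of the path and an N5-C7 distance of 1.52 Å.

Distance is one gauge. Bond order is another. Charges are IAO charges and bond orders are Wiberg bond orders in the IAO basis, at B3LYP-D3(BJ)/def2-SVP. The two forming bonds appear as C1-C2 with a bond order of 0.38 at the transition state and N5-C7 with a bond order of 0.07. And the two bonds drawn double in the reactants? Here I find C1-N6 with a bond order of 1.43 at the transition state and C2-C7 with a bond order of 1.46.

How far has each forming bond come? C1-C2 has covered 32% of the way to its product bond order. N5-C7 has covered 7% of the way to its product bond order. The two forming bonds have made 20% of their change in bond order on average. The blind forecast that the transition state would be early holds: the saddle point is early.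

What does the motion across the saddle point look like? Of the stretching of the two forming bonds in the imaginary mode, C1-C2 makes up 89%. And the path as a whole? The path runs in two stages through a single transition state, with no minimum between them.

Which way do the electrons go? I compare the frontier orbitals of the two partners. The gap from the HOMO of partner A to the LUMO of partner B at B3LYP-D3(BJ)/def2-SVP, 7.8 eV, is larger than the gap from the HOMO of partner B to the LUMO of partner A at B3LYP-D3(BJ)/def2-SVP, 2.9 eV. And the charge? Partner B has given up 0.28 e of charge at the transition state.

Now energy, and I want the convention down plainly. Energies are given in electronic energy at ωB97M-V/def2-TZVP//B3LYP-D3(BJ)/def2-SVP in the gas phase and a barrier is counted from the separated molecules, unless something else is named.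

Reshaping comes at a price for each partner. The electronic distortion energy of partner A at B3LYP-D3(BJ)/def2-SVP in the gas phase, 13.5 kcal/mol, is larger than that of partner B, 4.8 kcal/mol. The contact between the two brings an electronic interaction energy of -23.9 kcal/mol between the two distorted partners at the transition state at B3LYP-D3(BJ)/def2-SVP in the gas phase.

Over the whole step I note a -39.5 kcal/mol reaction energy in electronic energy between the separate, relaxed molecules of the two sides at ωB97M-V/def2-TZVP//B3LYP-D3(BJ)/def2-SVP in the gas phase.

The height of the saddle point remains. Here the calculation has a barrier of 5.2 kcal/mol in electronic energy above the complex of the two partners at ωB97M-V/def2-TZVP//B3LYP-D3(BJ)/def2-SVP in the gas phase.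

The other count is a barrier of 1.0 kcal/mol in electronic energy above the separated molecules at ωB97M-V/def2-TZVP//B3LYP-D3(BJ)/def2-SVP in the gas phase.

The blind forecast of 9.0 kcal/mol for the barrier in electronic energy above the separated molecules at ωB97M-V/def2-TZVP//B3LYP-D3(BJ)/def2-SVP in the gas phase lies 8.0 kcal/mol over the calculated value.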